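The forecaster could see the two structures, the bonds that change, the level and the medium, and it could see no number of the calculation. The step before it is `Br[c:6]1o[cH:4][cH:2][cH:3]1.O=C1C=CC(=O)[CH:7]=[C:9]1Cl>>O=C1C=CC(=O)[C@@H:7]2[C@:6]3(Br)O[C@@H:4]([CH:2]=[CH:3]3)[C@:9]12Cl`.

The step drawn here, read from left to right, is a Diels-Alder reaction.

Partner A is `Br[c:6]1[cH:3][cH:2][cH:4]o1`, which bears C2, C3, C4 and C6, and partner B is `O=C1C=CC(=O)[C:9](Cl)=[CH:7]1`, which bears C7 and C9. Two bonds form, C6-C7 and C4-C9. Partner A is a five-membered ring that holds one oxygen, with bromine on C6, and in the product that oxygen bridges C6 and C4. Partner B is a six-membered ring with two carbonyl groups, and chlorine stands on C9. As drawn, C3-C2 rises to a double bond, while C6-C3, C2-C4 and C7-C9 each drop to a single bond.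

What barrier should such a pair have? The forecaster reasoned that the two carbonyl groups and the chlorine would make partner B a strong acceptor. It thought that the ring of partner A would have to give up a stabilisation of its own as it puckered. The forecaster concluded that this loss would be the main brake on the step. The forecaster inferred a figure for the barrier from that balance.

How long should the forming bonds be at the transition state? The forecaster reasoned that electron flow toward partner B would leave positive character on one end of partner A. It argued that C6 would bear this charge well, since the ring oxygen and the bromine could both help there, while C4 would have only the oxygen. So it expected C4-C9 to be the shorter bond and C6-C7 the longer one, and it guessed a length for each.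

What should the transition state look like? The forecaster judged that it would be central.

Is there one saddle point on the way? The calculation locates a structure with a single imaginary frequency of 505i cm-1, and the path runs in one stage. This transition state is exo, and its reacting atoms form a ring of six atoms.

How high is the climb to it? For the energies, unless the sentence names something else, read every energy as electronic energy at ωB97M-V/def2-TZVP on geometries from B3LYP-D3(BJ)/def2-SVP in the gas phase and every barrier as measured from the separated molecules. The barrier in electronic energy above the separated molecules in the gas phase, always with the saddle point and the minima on both sides as optimised at B3LYP-D3(BJ)/def2-SVP, comes to 15.1 kcal/mol at B3LYP-D3(BJ)/def2-SVP, 14.5 kcal/mol at B3LYP-D3(BJ)/6-31G(d), 19.9 kcal/mol at M06-2X/def2-TZVP, 11.1 kcal/mol at PBE0-D3(BJ)/def2-SVP and 18.1 kcal/mol at ωB97M-V/def2-TZVP. The blind forecast of 18.0 kcal/mol for the barrier in electronic energy above the separated molecules at ωB97M-V/def2-TZVP//B3LYP-D3(BJ)/def2-SVP in the gas phase turned out 0.1 kcal/mol too low, which counts as a hit. Over the whole step the calculation arrives at a reaction energy of -11.1 kcal/mol in electronic energy between the separate, relaxed molecules of the two sides at ωB97M-V/def2-TZVP//B3LYP-D3(BJ)/def2-SVP in the gas phase.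

How long are the forming bonds? The optimised saddle point has C6-C7 at 2.20 Å at the transition state. The forecast of 2.48 Å for C6-C7 turned out 0.28 Å too long. The second forming bond stands at C4-C9 at 2.00 Å. The forecast of 2.20 Å for C4-C9 turned out 0.20 Å too long. The path ends with C6-C7 at 1.59 Å at the product end of the path and C4-C9 at 1.57 Å.

That leaves the look of the transition state. The charges are IAO charges and the bond orders are of Wiberg's kind, in the IAO basis, at B3LYP-D3(BJ)/def2-SVP. The two new bonds show a bond order of 0.40 for C6-C7 at the transition state and a bond order of 0.49 for C4-C9. Inside partner A the same structure carries a bond order of 1.62 for C3-C2, a bond order of 1.22 for C6-C3 and a bond order of 1.20 for C2-C4. Partner B contributes a bond order of 1.28 for C7-C9. Counted from end to end of the path, C6-C7 has made 43% of its change in bond order, and C4-C9 has made 53% of its change in bond order. The two forming bonds have made 48% of their change in bond order on average. The blind forecast that the transition state would be central holds: the saddle point is central.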